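In the drawn reaction `CS[C:5](=[S:3])[O:6][c:2]1cccc(C2CC2)c1>>CS[C:5]([S:3][c:2]1cccc(C2CC2)c1)=[O:6]`, three groups sit on C5: a methylsulfanyl group, S3 as a doubly bonded sulfur, and O6, which links C5 to the benzene ring at C2. As drawn, from left to right, this step is a 1,3 shift of an aryl group from oxygen to sulfur in O-aryl thiono compounds. C2 is a ring carbon whose bond outside the ring runs to O6. The ring carries one further substituent, a cyclopropyl group, which stands meta to C2, on the ring carbon two positions along. The reactant and the product are neutral isomers of one another, and neither carries a formal charge on any atom. Between the two structures the bond C2-O6 breaks and the bond C2-S3 forms. C5-S3 drops to a single bond, and O6-C5 rises to a double bond. In the product S3 bridges C2 and C5, and C5 bears O6 as a carbonyl oxygen beside the methylsulfanyl group. Both barriers are electronic energies in the gas phase, counted from the reactant at its lowest located minimum, on geometries from B3LYP-D3(BJ)/def2-SVP. +1.4 kcal/mol: by so much this step's barrier moves from B3LYP-D3(BJ)/def2-SVP, 40.5 kcal/mol, to ωB97M-V/def2-TZVP, 41.9 kcal/mol. In its class 253 steps are computed alike, median move +1.6 kcal/mol; eight of ten are found in the span from +1.0 kcal/mol to +2.2 kcal/mol: this step lies inside that span. On a next step computed alike the B3LYP-D3(BJ)/def2-SVP barrier and the class's median together estimate the barrier that ωB97M-V/def2-TZVP would give, allowance 0.6 kcal/mol: of the steps counted, eight of ten or more bear that out. This step itself: 40.5 kcal/mol at B3LYP-D3(BJ)/def2-SVP against 41.9 kcal/mol at ωB97M-V/def2-TZVP, 1.4 kcal/mol apart; with the median added 42.1 kcal/mol, 0.2 kcal/mol apart: within the allowance. This step belongs to the 253 steps counted.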